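Student: When the carbon-carbon double bond of `C=C(C)N` adds across the carbonyl group of `CC(=O)O`, where does the top of the path lie, and in what sequence do the new bonds appear?

Tutor: Begin with what the drawings show. In `C[C:3](N)=[CH2:7]`, C3 carries an amino group and a methyl group, and C7 is an unsubstituted methylene end. In `C[C:9](O)=[O:4]`, C9 carries a methyl group and a hydroxyl group and is doubly bonded to O4. The product `C[C@@:9]1(O)[O:4][C@:3](C)(N)[CH2:7]1` is a ring of four atoms, C9, O4, C3 and C7. To reach it, C9-C7 forms and O4-C3 forms. C3-C7 drops to a single bond, and C9-O4 drops to a single bond. The reacting atoms at the transition state make up that same ring of four.

What would one expect from the structures alone? The forecaster reasoned that the amino group on C3 would push electron density onto C7, so that C7 should act as the nucleophile. It reasoned that C9 would be the electrophile, blunted by the hydroxyl group beside it. The forecaster thought that an even closure of both bonds would be disfavoured, so C7 should attack C9 and O4 should swing onto C3 only afterwards. The forecaster pictured a charge-separated arrangement in between and expected the path to run in two stages through one transition state. The forecaster judged that the transition state would be central, since the attack should come neither very early nor very late. For the barrier, the forecaster argued that a four-membered ring, a weak electrophile and poorly stabilised charge separation should each add to the cost.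

Now walk the path from the reactant end. Two conventions are needed. For energies, the level is B3LYP-D3(BJ)/def2-SVP in the gas phase and the energies are given in electronic energy, unless something else is named; a barrier is counted from the complex of the two partners. For bonding, the bond orders are of Wiberg's kind, in the IAO basis.

Look at the two pairs of atoms that are to be joined, near the start of the stretch: at 4% of the stretch of the path in which the bonds change the electronic energy at B3LYP-D3(BJ)/def2-SVP in the gas phase is 18.5 kcal/mol above the complex of the two partners, with C9-C7 at 2.33 Å (bond order 0.10), O4-C3 at 2.58 Å (0.01).

Where is the summit? The calculation gives a barrier of 43.8 kcal/mol in electronic energy above the complex of the two partners at B3LYP-D3(BJ)/def2-SVP in the gas phase. Beside it stands a barrier of 41.0 kcal/mol in electronic energy above the complex of the two partners at ωB97M-V/def2-TZVP//B3LYP-D3(BJ)/def2-SVP in the gas phase. On the height, the blind forecast of 31.0 kcal/mol for the barrier in electronic energy above the complex of the two partners at B3LYP-D3(BJ)/def2-SVP in the gas phase came out 12.8 kcal/mol too low. On the location of the summit, the blind forecast that the transition state would be central holds: judged by how far the bond changes have come, the transition state is central.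

How do the two new bonds stand there? The calculation finds that C9-C7 is further along than O4-C3 at the transition state. Over the whole stretch, C9-C7 reaches half of its change at 37% of the stretch of the path in which the bonds change, and O4-C3 reaches half of its change at 69% of that stretch. On the sequence, the blind forecast that C9-C7 would change before O4-C3 along the path holds: along the path C9-C7 changes before O4-C3. On the form of the path, the forecast that the path would run in two stages does not hold: the path has a single stage.

Finally, look at the same two pairs of atoms at the product end, where the ring is to be found: at 99% of the stretch of the path in which the bonds change the electronic energy at B3LYP-D3(BJ)/def2-SVP in the gas phase is 17.9 kcal/mol above the complex of the two partners, with C9-C7 at 1.54 Å (bond order 0.96), O4-C3 at 1.62 Å (0.76).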